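Start with what hangs on the reacting carbons. In the diene `Cl/[CH:2]=[CH:4]/[CH:8]=[CH2:9]` the chlorine sits on C2, one terminus of the four-carbon chain, while the other terminus, C9, is a plain methylene end. In the alkene `COC(=O)[C:7](CO)=[CH2:3]` the carbon C7 carries both the methyl ester group and the hydroxymethyl group, and its neighbour C3 is again a bare methylene end. The product `COC(=O)[C@:7]1(CO)[C@@H:2](Cl)[CH:4]=[CH:8][CH2:9][CH2:3]1` is a cyclohexene in which the chlorine-bearing C2 is joined to the doubly substituted C7, and the two methylene ends are joined to each other.

Reading the bonds off the drawings is simple. C9-C3 forms and C2-C7 forms. C9-C8 drops to a single bond, C4-C2 drops to a single bond and C3-C7 drops to a single bond, while C8-C4 rises to a double bond. At the saddle point the reacting atoms form a ring of six atoms, with the diene s-cis and the approach exo. That saddle point, and the minima on both sides of it, were optimised at B3LYP-D3(BJ)/def2-SVP; every other level named below is a single point on those structures.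

For anyone planning around such a result, the questions are plain ones. How high is the barrier at the level that found the structures? What do the other three levels make of it? How does the energy of the reaction come out at each of them?

One convention comes ahead of the numbers: energies are given in electronic energy at B3LYP-D3(BJ)/def2-SVP in the gas phase, unless something else is named, and a barrier is counted from the separated molecules.

On the climb to the saddle point, the barrier in electronic energy above the separated molecules in the gas phase, always with the saddle point and the minima on both sides as optimised at B3LYP-D3(BJ)/def2-SVP, comes to 9.2 kcal/mol at B3LYP-D3(BJ)/def2-SVP, 21.3 kcal/mol at B3LYP/def2-SVP, 7.9 kcal/mol at PBE0-D3(BJ)/def2-SVP and 15.9 kcal/mol at ωB97X-D/6-311+G(d,p).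

Now the energy of the whole reaction. At the level of the optimisation the calculation finds a reaction energy of -47.5 kcal/mol in electronic energy between the separate, relaxed molecules of the two sides at B3LYP-D3(BJ)/def2-SVP in the gas phase. Beside it stands a reaction energy of -36.0 kcal/mol in electronic energy between the separate, relaxed molecules of the two sides at B3LYP/def2-SVP//B3LYP-D3(BJ)/def2-SVP in the gas phase. The third entry is a reaction energy of -57.1 kcal/mol in electronic energy between the separate, relaxed molecules of the two sides at PBE0-D3(BJ)/def2-SVP//B3LYP-D3(BJ)/def2-SVP in the gas phase. The fourth is a reaction energy of -48.5 kcal/mol in electronic energy between the separate, relaxed molecules of the two sides at ωB97X-D/6-311+G(d,p)//B3LYP-D3(BJ)/def2-SVP in the gas phase.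

What remains is the distance of each barrier from the one at the optimisation level, taken in the same order. Going from B3LYP-D3(BJ)/def2-SVP to B3LYP/def2-SVP//B3LYP-D3(BJ)/def2-SVP, in electronic energy in the gas phase, raises the barrier, counted from the separated molecules, by 12.1 kcal/mol. Going from B3LYP-D3(BJ)/def2-SVP to PBE0-D3(BJ)/def2-SVP//B3LYP-D3(BJ)/def2-SVP, in electronic energy in the gas phase, lowers the barrier, counted from the separated molecules, by 1.3 kcal/mol. Going from B3LYP-D3(BJ)/def2-SVP to ωB97X-D/6-311+G(d,p)//B3LYP-D3(BJ)/def2-SVP, in electronic energy in the gas phase, raises the barrier, counted from the separated molecules, by 6.7 kcal/mol.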